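Look at the reactant `C=C(C[CH:2]=[O:3])[CH:1]([NH2:6])[CH2:7]O` and see what sits around the reacting atoms. C1 carries the amino group with N6 and its hydrogen H6, and it also carries the hydroxymethyl carbon C7. On its third side C1 is joined to the carbon that bears the methylene group, and from that same carbon a methylene link runs on to the aldehyde carbon C2 with its oxygen O3. In the product `[H]/[N:6]=[CH:1]/C(=C)C[CH:2]([OH:3])[CH2:7]O` the hydroxymethyl group stands on C2, O3 bears the former H6, and N6 is doubly bonded to C1.

Which bonds have to change? C2-C7 forms and O3-H6 forms. C7-C1 breaks and N6-H6 breaks. C1-N6 rises to a double bond, and C2-O3 drops to a single bond. At the transition state the reacting atoms form a ring of six atoms: H6, N6, C1, C7, C2 and O3.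

What would one expect from the structures alone? The forecaster reasoned that moving a saturated carbon from one carbon partner to another should cost much more than moving a hydrogen. It thought that the nitrogen lone pair would push toward C1 as the old bond stretches, and that this would lend C7 carbanion character suited to the aldehyde carbon. The forecaster judged this help to be limited, so the barrier was expected to be very high. It argued that the heavy atoms would drive the proton, so that C2-C7 should change before O3-H6. The proton was expected to finish its move in a second stage behind the single saddle point. The forecaster assumed that trading an aldehyde and an amine for an imine and an alcohol should be close to thermoneutral, so the transition state should be central.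

Now walk along the path with me. Two conventions come up front. For the energies, energies are given in electronic energy at B3LYP-D3(BJ)/def2-SVP in the gas phase, unless something else is named, and a barrier is counted from the minimum at the reactant end of the path. For the bonds, by bond order is meant the Wiberg bond order in the IAO basis, by charge the IAO charge.

Where do the four changing bonds stand near the start of the stretch? Keep your eye on the two distances around C7 and on the place of H6: 3% into the stretch of the path in which the bonds change, the electronic energy at B3LYP-D3(BJ)/def2-SVP in the gas phase stands at 18.9 kcal/mol above the minimum at the reactant end of the path; C2-C7 is 2.63 Å long (bond order 0.03), O3-H6 is 1.94 Å long (0.04), C7-C1 is 1.77 Å long (0.84), N6-H6 is 1.02 Å long (0.88).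

Where is the top? In the calculation, the transition state comes at 58% of the stretch of the path in which the bonds change. The climb up to that point is a barrier in electronic energy above the minimum at the reactant end of the path at B3LYP-D3(BJ)/def2-SVP in the gas phase that comes to 54.5 kcal/mol. A single-point energy on the same geometries yields a barrier in electronic energy above the minimum at the reactant end of the path at ωB97M-V/def2-TZVP//B3LYP-D3(BJ)/def2-SVP in the gas phase that comes to 65.8 kcal/mol. On the height, the blind forecast of 50.0 kcal/mol for the barrier in electronic energy above the minimum at the reactant end of the path at B3LYP-D3(BJ)/def2-SVP in the gas phase came out 4.5 kcal/mol too low. The blind forecast that the transition state would be central does not hold: judged by how far the bond changes have come, the transition state is early.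

Beyond the top, look again at C7 between its two carbon partners, and then at H6 between N6 and O3: 75% into the stretch of the path in which the bonds change, the electronic energy at B3LYP-D3(BJ)/def2-SVP in the gas phase stands at 49.1 kcal/mol above the minimum at the reactant end of the path; C2-C7 is 2.00 Å long (bond order 0.70), O3-H6 is 1.48 Å long (0.25), C7-C1 is 2.60 Å long (0.06), N6-H6 is 1.13 Å long (0.63).

Do the bonds change one after the other? For the two bonds at C7, along the path C2-C7 lags behind C7-C1. Set against the proton's new bond, along the path C7-C1 changes before O3-H6. As to the sequence of the new carbon-carbon bond and the new bond to oxygen, the blind forecast that C2-C7 would change before O3-H6 along the path has the numbers leaning in its favour: beyond the top they put C2-C7 ahead, though not by enough on every measure for a firm call. And concerning the shape of the path, the forecast that the path would run in two stages does not hold: the path runs in one stage.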